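The ring of five atoms in which the bonds change can be read off the reaction as drawn: `CCC/[C:1](C)=[S+:4]/[O-:5].FC[C:7]#[CH:6]>>CCC[C@@:1]1(C)[S:4][O:5][CH:6]=[C:7]1CF`. C1, S4 and O5 belong to the sulfine, C6 and C7 to the alkyne. C1 carries a methyl and a propyl group, C7 a fluoromethyl group, and C6 a hydrogen. C1-C7 forms and O5-C6 forms, and these two new bonds close the ring. C1-S4 is double on the left and single on the right; C7-C6 is triple on the left and double on the right. As drawn, from left to right, this step is a 1,3-dipolar cycloaddition of a sulfine (a thiocarbonyl oxide) to an alkyne. This sulfine has two forms, and this step starts from the one with the larger group on carbon across from the oxygen; its barrier and reaction energy count from that form alone.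

How high is the saddle point between these two ends, and is that height one number or several? The question needs a fixed footing, and here it is: energies are given in electronic energy at ωB97M-V/def2-TZVP//B3LYP-D3(BJ)/def2-SVP in the gas phase and a barrier is counted from the separated molecules, unless something else is named. On that footing the step has a 24.1 kcal/mol barrier at ωB97M-V/def2-TZVP//B3LYP-D3(BJ)/def2-SVP in the gas phase, in electronic energy, above the separated molecules.

What becomes of that figure once the vibrations of the molecules enter? Zero-point energy is the vibrational energy that a molecule keeps even in its lowest vibrational state. With this term the step has a 25.2 kcal/mol barrier at ωB97M-V/def2-TZVP//B3LYP-D3(BJ)/def2-SVP in the gas phase, in electronic energy with zero-point energy, above the separated molecules. Going from electronic energy to electronic energy with zero-point energy at B3LYP-D3(BJ)/def2-SVP in the gas phase raises the barrier, counted from the separated molecules, by 1.1 kcal/mol.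

Where does enthalpy place the saddle point? The calculation arrives at a 24.7 kcal/mol barrier at ωB97M-V/def2-TZVP//B3LYP-D3(BJ)/def2-SVP in the gas phase, in enthalpy, above the separated molecules. Going from electronic energy to enthalpy at B3LYP-D3(BJ)/def2-SVP in the gas phase moves the barrier, counted from the separated molecules, by 0.6 kcal/mol: the two values count as about the same.

And free energy, the next kind along the way? The step now shows a 38.0 kcal/mol barrier at ωB97M-V/def2-TZVP//B3LYP-D3(BJ)/def2-SVP in the gas phase, in free energy (harmonic, 1 atm), above the separated molecules. Going from electronic energy to free energy (harmonic, 1 atm) at B3LYP-D3(BJ)/def2-SVP in the gas phase raises the barrier, counted from the separated molecules, by 13.9 kcal/mol.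

How far does the treatment of the low modes move this figure? Here the step has a 38.5 kcal/mol barrier at ωB97M-V/def2-TZVP//B3LYP-D3(BJ)/def2-SVP in the gas phase, in free energy (low modes after Grimme, 1 atm), above the separated molecules. Going from electronic energy to free energy (low modes after Grimme, 1 atm) at B3LYP-D3(BJ)/def2-SVP in the gas phase raises the barrier, counted from the separated molecules, by 14.4 kcal/mol.

What remains is the standard state, and it applies to both treatments. The harmonic one comes to a 36.1 kcal/mol barrier at ωB97M-V/def2-TZVP//B3LYP-D3(BJ)/def2-SVP in the gas phase, in free energy (harmonic, 1 M), above the separated molecules. Going from electronic energy to free energy (harmonic, 1 M) at B3LYP-D3(BJ)/def2-SVP in the gas phase raises the barrier, counted from the separated molecules, by 12.0 kcal/mol. The other one comes to a 36.6 kcal/mol barrier at ωB97M-V/def2-TZVP//B3LYP-D3(BJ)/def2-SVP in the gas phase, in free energy (low modes after Grimme, 1 M), above the separated molecules. Going from electronic energy to free energy (low modes after Grimme, 1 M) at B3LYP-D3(BJ)/def2-SVP in the gas phase raises the barrier, counted from the separated molecules, by 12.5 kcal/mol.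

What do other levels of theory make of the same geometries? One set of structures, the saddle point and the minima on both sides as optimised at B3LYP-D3(BJ)/def2-SVP, gives a barrier in electronic energy above the separated molecules in the gas phase of 14.4 kcal/mol at B3LYP-D3(BJ)/def2-SVP, 17.0 kcal/mol at M06-2X/6-31G(d), 21.1 kcal/mol at PBE0-D3(BJ)/def2-TZVP and 24.1 kcal/mol at ωB97M-V/def2-TZVP. Each of these can be set against the level on which the geometries were optimised. Going from B3LYP-D3(BJ)/def2-SVP to M06-2X/6-31G(d)//B3LYP-D3(BJ)/def2-SVP, in electronic energy in the gas phase, raises the barrier, counted from the separated molecules, by 2.6 kcal/mol. Going from B3LYP-D3(BJ)/def2-SVP to PBE0-D3(BJ)/def2-TZVP//B3LYP-D3(BJ)/def2-SVP, in electronic energy in the gas phase, raises the barrier, counted from the separated molecules, by 6.7 kcal/mol.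

Where does the step lead, once the ring has closed? The ring closure has a -54.2 kcal/mol reaction energy at B3LYP-D3(BJ)/def2-SVP in the gas phase, in electronic energy, between the minima at the two ends of the path. The step shows a -44.6 kcal/mol reaction energy at ωB97M-V/def2-TZVP//B3LYP-D3(BJ)/def2-SVP in the gas phase, in electronic energy, between the minima at the two ends of the path.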